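Can you take me through this step, atom by atom, before any numbers come in?

Gladly; begin with the drawing, `COc1cccc([C:8]2=[CH:3][CH2:9][CH:5]=[CH:1][CH2:6]2)c1>>COc1cccc(-[c:8]2[cH:3][cH:9][cH:5][cH:1][cH:6]2)c1.[H][H]`. The six-membered carbon ring on the left carries, on C8, a phenyl ring with a methoxy group at its meta position, and C8 is bonded directly to C6, one of the two reacting carbons; C9, the other one, has the ring carbons C3 and C5 as its carbon neighbours. The step drawn here, read from left to right, is a loss of dihydrogen from a cyclohexa-1,4-diene to an arene.

The reactant is a single molecule, and its ring has two drawn double bonds, C3-C8 and C1-C5. C9 is a methylene carbon bearing H9 and a second hydrogen, and C6 is a methylene carbon bearing H6 and a second hydrogen. Between these two carbons lie C3 and C8 along one arc of the ring, C5 and C1 along the other. The product side holds two molecules. One is dihydrogen, whose H9-H6 bond is new, joining the two named hydrogens. The other is a biaryl: the former diene ring is drawn as a benzene ring, joined through C8 to the methoxyphenyl ring. Gone are H9-C9 and C6-H6, the two bonds that break. C9-C3, C9-C5, C8-C6 and C6-C1, each drawn single on the left, gain double-bond character in the benzene ring.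

The two levels differ in how the energy is computed, not in the structures: the geometries are those of B3LYP-D3(BJ)/def2-SVP; each reaction energy is taken between the separate, relaxed molecules of the two sides; the energies are electronic, in the gas phase. The reaction energy of this step is -1.8 kcal/mol at B3LYP-D3(BJ)/def2-SVP, 0.4 kcal/mol at ωB97M-V/def2-TZVP: the reaction energy shifts by +2.2 kcal/mol; the reaction energy's sign turns between the two levels. Over 117 counted steps of this class, the median shift is +2.7 kcal/mol, with eight of ten between +2.3 kcal/mol and +3.5 kcal/mol; this step is among those counted and lies under that span. With a further step of this class in hand, the estimate of the reaction energy at ωB97M-V/def2-TZVP is the value at B3LYP-D3(BJ)/def2-SVP plus 2.7 kcal/mol, give or take 0.8 kcal/mol (how far that span reaches from its median); what the margin covers is the shift's spread among the counted steps, not the error of either level. On this step: -1.8 kcal/mol plus 2.7 kcal/mol gives 0.9 kcal/mol; the calculation at ωB97M-V/def2-TZVP has 0.4 kcal/mol, a gap of 0.5 kcal/mol, inside the margin; since the margin is the span's longer side, a step beyond the end nearer the median can still lie inside it.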